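Reaction as drawn, acetoxymethyl member: `CC(=O)OC[C:5](=[O:2])[CH2:7][Si:1](C)(C)C>>CC(=O)OC[C:5]([O:2][Si:1](C)(C)C)=[CH2:7]`. And the cyclopropyl member: `C[Si:1](C)(C)[CH2:7][C:5](C1CC1)=[O:2]>>C[Si:1](C)(C)[O:2][C:5](C1CC1)=[CH2:7]`. In both, a trimethylsilyl group sits on the methylene carbon C7, next to the carbonyl carbon C5, and ends up on the carbonyl oxygen O2. Reading the bonds off the drawings: Si1-O2 forms and Si1-C7 breaks in the same step. C5-O2 drops to a single bond, and C7-C5 rises to a double bond.

The one change is the group on C5. In the acetoxymethyl group, a methylene carbon is bonded to C5 and carries the ester oxygen. The cyclopropyl group is a three-membered carbon ring. One of its ring carbons is bonded straight to C5. Either way the group stands on a reacting atom, one that gains or loses no bond as drawn and only changes bond orders, and it stands next to both O2 and C7.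

Open questions: what does this change do to the barrier, how far has each bond come at the transition state, and where does the step end? Energies are given in electronic energy at ωB97M-V/def2-TZVP//B3LYP-D3(BJ)/def2-SVP in the gas phase, unless something else is named, and a barrier is counted from the reactant at its lowest located minimum. In the calculation, from the cyclopropyl member to the acetoxymethyl member the barrier in electronic energy above the reactant at its lowest located minimum at ωB97M-V/def2-TZVP//B3LYP-D3(BJ)/def2-SVP in the gas phase goes up by 3.1 kcal/mol, from 30.6 kcal/mol to 33.7 kcal/mol.

Now the two transition states. By bond order is meant the Wiberg bond order in the IAO basis, by charge the IAO charge, at B3LYP-D3(BJ)/def2-SVP. O2 is bonded to the carbon that carries the group. The bond to ask about next is therefore the new one, Si1-O2. How far has it come in each member? For the pair, Si1-O2 has made 53% of its change in bond order at the transition state of the cyclopropyl member, and Si1-O2 has made 48% of its change in bond order at the transition state of the acetoxymethyl member.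

Then the breaking bond. How does Si1-C7 stand against Si1-O2 in the cyclopropyl member? Here, at the transition state of the cyclopropyl member, Si1-C7 and Si1-O2 are about equally far along. Across the pair, the two members are about the same in the share of its change in bond order that Si1-C7 has made, the charge on Si1, the charge on C7 and the charge on O2, all at the transition state. And the place of the saddle point on the path? In the calculation, the transition state is central in both members.

Where does the step end? Computed for the two sides of the step, the reaction energy in electronic energy between the separate, relaxed molecules of the two sides at ωB97M-V/def2-TZVP//B3LYP-D3(BJ)/def2-SVP in the gas phase for the cyclopropyl member, -7.4 kcal/mol, and that for the acetoxymethyl member, -7.3 kcal/mol, are about the same.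

One closing look at the two barriers, with the geometry's own method: the barrier in electronic energy above the reactant at its lowest located minimum at B3LYP-D3(BJ)/def2-SVP in the gas phase for the acetoxymethyl member, 38.0 kcal/mol, is higher than that for the cyclopropyl member, 34.1 kcal/mol.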